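A: For `CC/[CH:5]=[N+:1](/C)[O-:6].CO/[CH:3]=[CH:2]/C#N>>CC[C@H:5]1[N:1](C)[O:6][C@@H:3](OC)[C@@H:2]1C#N`, how high is the barrier, and how far does that number differ from one level of theory to the next?

B: Start with the bonds. Two new bonds have to be made: C5-C2 and O6-C3. C5 is the carbon that carries the ethyl group, and O6 is the negatively charged oxygen on N1. On the other molecule, C2 carries the cyano group and C3 carries the methoxy group. In the drawing, C5-N1 drops to a single bond and C2-C3 drops to a single bond. N1-O6 is drawn as a single bond on both sides, and no bond is lost outright. The formal charges on N1 and O6 are gone in the product, where C5, N1, O6, C3 and C2 make up a five-membered ring.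

The step drawn here, read from left to right, is a 1,3-dipolar cycloaddition of a nitrone to an alkene.

The saddle point is an endo transition state, and its reacting atoms form a ring of five atoms. It was optimised at B3LYP-D3(BJ)/def2-SVP, as were the minima on both sides. Every other level we meet here is a single point on those geometries.

Two questions are open. How high is the barrier at each level, and what reaction energy stands beside it? Unless something else is named, barriers are counted from the separated molecules and given in electronic energy, in the gas phase, at B3LYP-D3(BJ)/def2-SVP.

The starting value is a barrier of 4.5 kcal/mol at B3LYP-D3(BJ)/def2-SVP in the gas phase, in electronic energy, above the separated molecules. The step from the two molecules to the ring carries a -26.7 kcal/mol reaction energy at B3LYP-D3(BJ)/def2-SVP in the gas phase, in electronic energy, between the separate, relaxed molecules of the two sides.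

Take first the level that replaces both the functional and the basis set. What does it give? The calculation there arrives at a barrier of 5.1 kcal/mol at M06-2X/6-31G(d)//B3LYP-D3(BJ)/def2-SVP in the gas phase, in electronic energy, above the separated molecules. Its companion for the whole reaction is a -37.8 kcal/mol reaction energy at M06-2X/6-31G(d)//B3LYP-D3(BJ)/def2-SVP in the gas phase, in electronic energy, between the separate, relaxed molecules of the two sides. In electronic energy in the gas phase, the change from B3LYP-D3(BJ)/def2-SVP to M06-2X/6-31G(d)//B3LYP-D3(BJ)/def2-SVP moves the barrier, counted from the separated molecules, by 0.6 kcal/mol: the two values count as about the same.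

Now keep the basis set of the geometry's own level and replace only the functional. Where does the barrier stand then? This step has a barrier of 3.1 kcal/mol at PBE0-D3(BJ)/def2-SVP//B3LYP-D3(BJ)/def2-SVP in the gas phase, in electronic energy, above the separated molecules. Beside it stands a -33.7 kcal/mol reaction energy at PBE0-D3(BJ)/def2-SVP//B3LYP-D3(BJ)/def2-SVP in the gas phase, in electronic energy, between the separate, relaxed molecules of the two sides. In electronic energy in the gas phase, the change from B3LYP-D3(BJ)/def2-SVP to PBE0-D3(BJ)/def2-SVP//B3LYP-D3(BJ)/def2-SVP lowers the barrier, counted from the separated molecules, by 1.4 kcal/mol.

What does that same functional give with the other basis set? Here the computed step has a barrier of 7.9 kcal/mol at PBE0-D3(BJ)/def2-TZVP//B3LYP-D3(BJ)/def2-SVP in the gas phase, in electronic energy, above the separated molecules. For the reaction as a whole there is a -28.6 kcal/mol reaction energy at PBE0-D3(BJ)/def2-TZVP//B3LYP-D3(BJ)/def2-SVP in the gas phase, in electronic energy, between the separate, relaxed molecules of the two sides. In electronic energy in the gas phase, the change from B3LYP-D3(BJ)/def2-SVP to PBE0-D3(BJ)/def2-TZVP//B3LYP-D3(BJ)/def2-SVP raises the barrier, counted from the separated molecules, by 3.4 kcal/mol.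

One further functional remains, and it uses that same basis set. With it, the saddle point lies at a barrier of 8.6 kcal/mol at ωB97M-V/def2-TZVP//B3LYP-D3(BJ)/def2-SVP in the gas phase, in electronic energy, above the separated molecules. The two ends of the step are separated by a -32.3 kcal/mol reaction energy at ωB97M-V/def2-TZVP//B3LYP-D3(BJ)/def2-SVP in the gas phase, in electronic energy, between the separate, relaxed molecules of the two sides. In electronic energy in the gas phase, the change from B3LYP-D3(BJ)/def2-SVP to ωB97M-V/def2-TZVP//B3LYP-D3(BJ)/def2-SVP raises the barrier, counted from the separated molecules, by 4.1 kcal/mol.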